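The bonds to be made and broken are read from the reaction as drawn, `COC(=O)[C:6]#[N+:5][N-:4]C.CC(C)[C:7]#[C:9]C>>COC(=O)[c:6]1[n:5][n:4](C)[c:9](C)[c:7]1C(C)C`. As drawn, from left to right, this step is a 1,3-dipolar cycloaddition of a nitrile imine to an alkyne. Two bonds form, C6-C7 and N4-C9, and the drawing marks none as breaking. The nitrile imine is a chain of three atoms, C6, N5 and N4. C6 carries the methyl ester group and is triply bonded to N5, which bears the formal positive charge. N5 is singly bonded to N4, which bears the formal negative charge and a methyl group. The alkyne is unsymmetrical: C7 carries an isopropyl group, C9 a methyl group, and the two carbons share the triple bond C7-C9. The new bonds close a five-membered pyrazole ring in which the ester-bearing C6 is attached to the isopropyl-bearing C7, and the methylated N4 to the methyl-bearing C9; the formal charges of the nitrile imine are gone in the product. Both barriers are electronic energies in the gas phase, counted from the separated molecules, on geometries from B3LYP-D3(BJ)/def2-SVP. From B3LYP/def2-SVP to B3LYP-D3(BJ)/def2-SVP this step's barrier goes from 13.8 kcal/mol to 5.2 kcal/mol: by -8.6 kcal/mol. Over 112 steps of the class, computed alike, that change has a median of -6.0 kcal/mol; its middle eight tenths run from -7.6 kcal/mol to -4.8 kcal/mol: this step lies under the lower end of that span. The rule to carry over to a next step of this class computed alike: barrier at B3LYP/def2-SVP plus the class's median gives the barrier at B3LYP-D3(BJ)/def2-SVP, within 1.6 kcal/mol for eight of ten or more of the steps counted. Taken as it is, this step's barrier at B3LYP/def2-SVP misses the one at B3LYP-D3(BJ)/def2-SVP by 8.6 kcal/mol; adding the median gives 7.8 kcal/mol and leaves 2.6 kcal/mol: outside the allowance. This step is not among the 112 steps counted.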